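`Fc1ccccc1[C:2]#[N+:1][S-:3].c1csc([CH:9]=[CH2:6])n1>>Fc1ccccc1[C:2]1=[N:1][S:3][C@H:9](c2nccs2)[CH2:6]1`

`Fc1ccccc1[C:2]#[N+:1][S-:3].O=C[CH:9]=[CH2:6]>>O=C[C@H:9]1[S:3][N:1]=[C:2](c2ccccc2F)[CH2:6]1`

The two reactions shown share their class: either one, taken from left to right as drawn, is a 1,3-dipolar cycloaddition of a nitrile sulfide to an alkene.

One group is changed between the two structures: C9 of the alkene bears a thiazol-2-yl group in the thiazol-2-yl member and a formyl group in the formyl member. The left-hand side of either member holds two molecules. One is the nitrile sulfide, the chain C2, N1, S3, with a fluorophenyl ring on C2, a triple bond C2-N1, a positive formal charge on N1 and a negative one on S3. The other is the alkene, with its double bond C6-C9 and a methylene end at C6.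

The right-hand side of either member is one molecule with a five-membered ring. That ring runs C2, N1, S3, C9, C6 and back to C2. Two bonds form, C2-C6 and S3-C9. C6-C9 drops to a single bond, and C2-N1 is a double bond on the right-hand side, its third bond gone. The formal charges on N1 and S3 are gone as well.

The thiazol-2-yl group is joined to C9 through its ring carbon between nitrogen and sulfur, the formyl group through its carbonyl carbon. On the left-hand side the group sits on C9, an atom of the double bond, and so on an atom whose bonds change. On the right-hand side it sits on that same atom, now a ring carbon bonded to S3 and C6.

One definition serves both members: right-hand side less left-hand side, taken between the separate, relaxed molecules of the two sides; the structures of reactants and products were optimised once, at B3LYP-D3(BJ)/def2-SVP, and both levels use them; gas phase and electronic energy are common to the four reaction energies; lower means further towards the negative; at 1.0 kcal/mol or less apart, two reaction energies are too close to call. Taken at M06-2X/def2-TZVP, the reaction energy is -44.5 kcal/mol in the thiazol-2-yl member's case and -45.7 kcal/mol in the formyl member's, so that the formyl member lies 1.2 kcal/mol lower. The thiazol-2-yl member has a reaction energy of -51.1 kcal/mol at ωB97M-V/def2-TZVP, the formyl member one of -51.5 kcal/mol: a difference of 0.4 kcal/mol, too close to call. Run the formyl member's reaction forwards and the thiazol-2-yl member's backwards, on paper: the energy of that exchange is the formyl member's reaction energy less the thiazol-2-yl member's. The shifts from M06-2X/def2-TZVP to ωB97M-V/def2-TZVP are -6.6 kcal/mol (the thiazol-2-yl member) and -5.8 kcal/mol (the formyl member): the difference goes from -1.2 kcal/mol to -0.4 kcal/mol, a change of 0.8 kcal/mol. For 1,131 pairs from 621 reactions of the class, a reaction energy shifts by 6.0 kcal/mol in the median, a difference by 0.4 kcal/mol (sizes only); eight in ten differences change by 0.8 kcal/mol at most; for the 890 pairs that can be ranked at M06-2X/def2-TZVP, the ranking at ωB97M-V/def2-TZVP is the same in 823, reversed in none and too close to call in 67; this pair is part of that count. In the case of one more pair from this class, the difference at M06-2X/def2-TZVP is kept as the estimate at ωB97M-V/def2-TZVP, with 0.8 kcal/mol either way covering eight cases out of ten; the lower member stays the lower in 823 of 890 pairs that can be ranked; one reaction energy alone shifts by 6.0 kcal/mol in the median, at least double the 0.4 kcal/mol of a difference; agreement between the two settings is counted; the accuracy of either level is a separate matter. The rule, applied to this pair, misses by 0.8 kcal/mol, within the 0.8 kcal/mol allowed; the ranking that can be given at M06-2X/def2-TZVP, with the formyl member lower, is too close to call at ωB97M-V/def2-TZVP.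

How often such an estimate holds was counted on some computed cases of the class; for further cases it may hold less often.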